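`N[C:2](O)=[O:9].C=[CH2:1]`

The ring in which the bonds change holds four atoms at the saddle point, C1, C2, O9 and H1, in the step `N[C:2](O)=[O:9].C=[CH2:1]>>C=[CH:1][C:2](N)(O)[OH:9]`. The class of this step gathers steps that start from two molecules, drawn from a public data set and recomputed at one level, in each of which, as here, a carbon-carbon bond forms, a hydrogen-oxygen bond forms, a carbon-hydrogen bond breaks and a carbon-oxygen double bond becomes a single bond. In the steps of one class the same bonds change and the same ones share an atom; the members have at most 10 non-hydrogen atoms. One of the two molecules is carbamic acid, `N[C:2](=[O:9])O`. Its carbon, C2, carries an amino group and a hydroxyl group beside the doubly bonded oxygen O9, which bears nothing else as drawn. All three neighbours of C2 are heteroatoms. The other molecule is ethene, `C=[CH2:1]`, and neither of its carbons carries anything but hydrogen. C1 is one of these two carbons: it is doubly bonded to a methylene end, and H1 is one of the two hydrogens bound to it. Between the two molecules, the C1-H1 bond breaks and the new O9-H1 bond forms. The hydrogen that O9 receives comes from ethene, and the hydroxyl hydrogen of the acid is a different atom. In the same step the C2-C1 bond forms, and C2-O9 drops to a single bond. The product `C=[CH:1][C:2](N)(O)[OH:9]` has a new carbon-carbon link: C2 now bears an amino group, two hydroxyl groups and C1, and C1, with one hydrogen left, is the inner carbon of a vinyl group. Measured from the separated molecules, the two barriers share one level, B3LYP-D3(BJ)/def2-SVP, which also gave geometries and harmonic frequencies; each gas counts as ideal, 1 atm, 298.15 K; in this class two molecules meet at the saddle point. The Gibbs free energy of activation is the electronic barrier plus the changes in zero-point energy and thermal enthalpy, plus the entropy term, which is minus the temperature times the change in entropy. This step has an electronic barrier of 73.5 kcal/mol; in free energy it stands at 81.5 kcal/mol: a correction of +8.0 kcal/mol. At the saddle point the two partners travel and tumble as one body; the free motion that is lost shows in the entropy term, +10.5 kcal/mol by itself. Four in five of 86 counted steps of the class show a correction from +7.4 kcal/mol to +10.7 kcal/mol, median +9.3 kcal/mol; this step's correction lies inside that range. An estimate for a further step of the class: its electronic barrier and 9.3 kcal/mol on top, give or take 1.9 kcal/mol; at least four counted steps in five bear that out. Checked on this step itself: 82.8 kcal/mol from the rule, 81.5 kcal/mol from the calculation, a distance of 1.3 kcal/mol, inside the margin.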